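What the forecaster could see was the drawing of the reaction, `CC(=O)[C:1]#[N+:2][O-:8].O=C1C=CC(=O)N1C[CH:3]=[CH2:7]>>CC(=O)[C:1]1=[N:2][O:8][C@H:3](CN2C(=O)C=CC2=O)[CH2:7]1`, along with the bonds that change, the level and the medium. Every number of the calculation stayed hidden from it, so all it had to work with was what a chemist reads off the page. As drawn, from left to right, this step is a 1,3-dipolar cycloaddition of a nitrile oxide to an alkene. Partner A is `CC(=O)[C:1]#[N+:2][O-:8]`, which bears C1, N2 and O8, and partner B is `[CH2:7]=[CH:3]CN1C(=O)C=CC1=O`, which bears C3 and C7.

Reading the drawing atom by atom, C1 in partner A is joined to N2 by a triple bond, N2 carries the formal plus charge and O8 the formal minus charge, and C1 also bears an acetyl group. Partner B has a double bond between C3 and C7. C7 is the open end of that double bond, and C3 carries a methylene group leading to the nitrogen of a five-membered ring with two carbonyl groups and a double bond of its own. That ring stays untouched in the product, and so does the acetyl group. Two bonds form, C1-C7 and O8-C3, and a five-membered ring closes through C1, N2, O8, C3 and C7. C7-C3 drops to a single bond. In the drawn product C1 and N2 are joined by a double bond, the acetyl group stays on C1, and the side chain stays on C3.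

The forecaster reasoned that the acetyl group would lower the empty orbital of partner A and make C1 electrophilic. The forecaster judged the alkene of partner B to be an ordinary terminal one. On that picture the alkene should give electrons to partner A, and that donation should ease the climb. The forecaster argued that counting in free energy from the complex should add a further cost through the loss of relative motion. The forecaster expected C1-C7 to form ahead of O8-C3, and it expected O8-C3 to stay clearly the longer of the two at the saddle point. Both bonds should still be stretched well past their final lengths there, and the forecaster concluded that the transition state would be early. The forecaster concluded with one figure for the barrier and one length for each new bond.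

Turn now to the optimised saddle point and its two new bonds. The carbon-carbon bond comes out with C1-C7 measuring 2.13 Å at the transition state. The forecast of 2.20 Å for C1-C7 came out 0.07 Å too long, which counts as a hit. For the carbon-oxygen contact, the optimised structure shows O8-C3 measuring 2.56 Å. On that distance, the forecast of 2.42 Å for O8-C3 came out 0.14 Å too short, which counts as a hit. The closed ring has C1-C7 measuring 1.50 Å at the product end of the path and O8-C3 measuring 1.46 Å.

Lengths tell a chemist where the atoms are, and the bonds themselves need a second measure. For that, by bond order is meant the Wiberg bond order in the IAO basis, by charge the IAO charge, at B3LYP-D3(BJ)/def2-SVP. The two new bonds come in at C1-C7 with a bond order of 0.31 at the transition state and O8-C3 with a bond order of 0.16. The bonds of the starting molecules stand at C1-N2 with a bond order of 2.00, C7-C3 with a bond order of 1.67 and N2-O8 with a bond order of 1.47. C1-C7 has made 31% of its change in bond order, and O8-C3 has made 18% of its change in bond order. On average the two forming bonds stand at 24% of their change in bond order. As to where the saddle point lies along the path, the blind forecast that the transition state would be early holds: this is an early transition state.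

The motion across the pass comes with a single imaginary frequency of 352i cm-1. Of the stretching of the two forming bonds in the imaginary mode, C1-C7 makes up 75%, and of the stretching of the two forming bonds in the imaginary mode, O8-C3 makes up 25%. The step as a whole carries a synchronicity of 0.74 at the transition state. The path has a single stage, and along the path C1-C7 changes before O8-C3.

A look at the frontier orbitals of the two starting molecules comes next. Partner A has the HOMO of partner A at -7.6 eV at B3LYP-D3(BJ)/def2-SVP and the LUMO of partner A at -2.3 eV at B3LYP-D3(BJ)/def2-SVP. Partner B has the HOMO of partner B at -7.4 eV at B3LYP-D3(BJ)/def2-SVP and the LUMO of partner B at -2.8 eV at B3LYP-D3(BJ)/def2-SVP. The gap from the HOMO of partner B to the LUMO of partner A at B3LYP-D3(BJ)/def2-SVP, 5.1 eV, is larger than the gap from the HOMO of partner A to the LUMO of partner B at B3LYP-D3(BJ)/def2-SVP, 4.8 eV.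

That leaves the energy of the step. Here the level is ωB97M-V/def2-TZVP//B3LYP-D3(BJ)/def2-SVP in the gas phase, energies are told in free energy (low modes after Grimme, 1 M) and a barrier is measured from the complex of the two partners, save where something else is named. Reshaping partner A into its saddle-point geometry takes an electronic distortion energy of partner A of 19.4 kcal/mol at B3LYP-D3(BJ)/def2-SVP in the gas phase. Reshaping partner B takes an electronic distortion energy of partner B of 2.9 kcal/mol at B3LYP-D3(BJ)/def2-SVP in the gas phase. Against those two costs stands an electronic interaction energy of -21.6 kcal/mol between the two distorted partners at the transition state at B3LYP-D3(BJ)/def2-SVP in the gas phase. Once the ring has closed, the calculation reports a reaction energy that comes to -43.8 kcal/mol between the minima at the two ends of the path, in free energy (low modes after Grimme, 1 M) at ωB97M-V/def2-TZVP//B3LYP-D3(BJ)/def2-SVP in the gas phase. The last question is how high the pass stands, and here the calculation has a barrier that comes to 16.1 kcal/mol above the complex of the two partners, in free energy (low modes after Grimme, 1 M) at ωB97M-V/def2-TZVP//B3LYP-D3(BJ)/def2-SVP in the gas phase. The blind forecast of 17.0 kcal/mol for the barrier in free energy (low modes after Grimme, 1 M) above the complex of the two partners at ωB97M-V/def2-TZVP//B3LYP-D3(BJ)/def2-SVP in the gas phase came out 0.9 kcal/mol too high, which counts as a hit.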